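`c1ccc([C:1]#[N+:8][S-:3])cc1.c1coc([CH:6]=[CH2:2])n1`

What has to be known first is what stands on the reacting atoms as drawn. One molecule is common to both reactions: `c1ccc([C:1]#[N+:8][S-:3])cc1`, with a phenyl ring on C1, then N8, and S3 at the end of the chain. Its partner is an alkene with a bare methylene end, C2, and a carbon, C6, that carries the group that varies. In one member the alkene is `c1coc([CH:6]=[CH2:2])n1`, with an oxazol-2-yl ring on C6. In the other it is `CS[CH:6]=[CH2:2]`, with a methylthio group on C6. The varied group sits directly on an atom that gains a bond. The oxazol-2-yl reaction is drawn as `c1ccc([C:1]#[N+:8][S-:3])cc1.c1coc([CH:6]=[CH2:2])n1>>c1ccc([C:1]2=[N:8][S:3][CH2:2][C@H:6]2c2ncco2)cc1`: C1-C6 forms, S3-C2 forms, and a ring closes.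

What would one expect from the structures alone? The forecaster reasoned that the phenyl-bearing molecule would be electron-rich and would react through a high-lying occupied orbital. It reasoned that an alkene with a low-lying empty orbital should suit such a partner. It thought that the oxazol-2-yl ring would lower that empty orbital and spread delocalisation over the forming bonds. It thought that lone-pair donation from the methylthio group would make the alkene electron-rich and a poor match. It expected the oxazol-2-yl member to have the lower barrier, and it guessed a figure for the gap.

Unless the sentence names something else, read every energy as electronic energy at ωB97M-V/def2-TZVP on geometries from B3LYP-D3(BJ)/def2-SVP in the gas phase and every barrier as measured from the separated molecules. The blind forecast that the oxazol-2-yl member would have the lower barrier holds: the barrier in electronic energy above the separated molecules at ωB97M-V/def2-TZVP//B3LYP-D3(BJ)/def2-SVP in the gas phase for the methylthio member, 11.1 kcal/mol, is higher than that for the oxazol-2-yl member, 6.9 kcal/mol. In the calculation, the barrier in electronic energy above the separated molecules at ωB97M-V/def2-TZVP//B3LYP-D3(BJ)/def2-SVP in the gas phase of the oxazol-2-yl member lies 4.2 kcal/mol below that of the methylthio member. For the size of that gap, the blind forecast of 2.0 kcal/mol for the gap by which the oxazol-2-yl member would lie below the other, both barriers taken in electronic energy above the separated molecules at ωB97M-V/def2-TZVP//B3LYP-D3(BJ)/def2-SVP in the gas phase, came out 2.2 kcal/mol too small. A second pair of barriers belongs to the same geometries: the barrier in electronic energy above the separated molecules at B3LYP-D3(BJ)/def2-SVP in the gas phase for the methylthio member, 6.0 kcal/mol, is higher than that for the oxazol-2-yl member, 2.7 kcal/mol.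

A gap alone leaves the structures unexamined, so what has to be known about the two saddle points? Bond orders are Wiberg bond orders in the IAO basis and charges are IAO charges, at B3LYP-D3(BJ)/def2-SVP. As for where each stands on its path, the transition state is early in both members.

The group stands on C6. The bond to ask about next is C1-C6. The optimised structures show 2.30 Å for C1-C6 and 2.53 Å for S3-C2 at the transition state of the oxazol-2-yl member, against 2.28 Å for C1-C6 and 2.65 Å for S3-C2 at the transition state of the methylthio member. The two members are about the same in the C1-C6 distance, the charge on C1 and the charge on C2, all at the transition state. Then comes S3-C2, at the neighbour of C6: S3-C2 at the transition state of the oxazol-2-yl member, 2.53 Å, is shorter than that bond at the transition state of the methylthio member, 2.65 Å. How evenly do the bonds change? At the transition state of the methylthio member, S3-C2 and C1-C6 are about equally far along.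

What charge sits on the atom that bears the group? On that atom, the charge on C6 at the transition state of the methylthio member, -0.28 e, is more negative than that at the transition state of the oxazol-2-yl member, -0.20 e. At the other end of the new ring, the charge on S3 at the transition state of the oxazol-2-yl member, 0.09 e, is more positive than that at the transition state of the methylthio member, 0.04 e.

Where does each step end? The reaction energy in electronic energy between the separate, relaxed molecules of the two sides at ωB97M-V/def2-TZVP//B3LYP-D3(BJ)/def2-SVP in the gas phase for the methylthio member, -50.3 kcal/mol, is lower than that for the oxazol-2-yl member, -48.8 kcal/mol.

Does the barrier go along with the S3-C2 distance at the transition state?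

In this pair the lower barrier in electronic energy above the separated molecules at ωB97M-V/def2-TZVP//B3LYP-D3(BJ)/def2-SVP in the gas phase goes with the shorter S3-C2 distance at the transition state.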